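`C[C:1](=O)[O:6]/[CH:8]=[CH:4]\[CH:7]=[N:2]\c1ccc(Br)cc1`

N2-C1 is the bond to be made and O6-C1 the bond to be broken in `C[C:1](=O)[O:6]/[CH:8]=[CH:4]\[CH:7]=[N:2]\c1ccc(Br)cc1>>C[C:1](=O)[N:2](c1ccc(Br)cc1)/[CH:7]=[CH:4]\[CH:8]=[O:6]`. In the reactant the acyl carbon C1 carries a methyl group and a carbonyl oxygen and is joined to O6. A chain of five atoms runs from O6 through C8, C4 and C7 to N2, and N2 bears the bromophenyl group. The chain is drawn with one double bond between C8 and C4 and another between C7 and N2. Moving C1 from one end of the chain to the other rewrites this bonding: C7-C4 rises to a double bond, C8-O6 rises to a double bond, N2-C7 drops to a single bond and C4-C8 drops to a single bond. In the product O6 is a carbonyl oxygen on C8, and N2 is bonded to C1, C7 and the bromophenyl group. As drawn, from left to right, this step is a 1,5-shift of an acyl group from oxygen to nitrogen.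

The saddle point of this step and the minima on both sides were optimised at B3LYP-D3(BJ)/def2-SVP in gas phase, and each further level is a single point on those structures. Three questions are open. How high does the saddle point stand above the reactant? What sign does the reaction energy take? How far does each number differ from one level to the next?

For all that comes next, barriers are counted from the reactant at its lowest located minimum; unless something else is named they are given in electronic energy, in the gas phase, at B3LYP-D3(BJ)/def2-SVP. The calculation assigns the step a barrier of 13.3 kcal/mol in electronic energy above the reactant at its lowest located minimum at B3LYP-D3(BJ)/def2-SVP in the gas phase. For the whole step there is a reaction energy in electronic energy between the separate, relaxed molecules of the two sides at B3LYP-D3(BJ)/def2-SVP in the gas phase that comes to -1.6 kcal/mol.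

The first further single point gives the step a barrier of 16.9 kcal/mol in electronic energy above the reactant at its lowest located minimum at M06-2X/6-31G(d)//B3LYP-D3(BJ)/def2-SVP in the gas phase. The two sides are then separated by a reaction energy in electronic energy between the separate, relaxed molecules of the two sides at M06-2X/6-31G(d)//B3LYP-D3(BJ)/def2-SVP in the gas phase that comes to 1.7 kcal/mol. Set against B3LYP-D3(BJ)/def2-SVP, M06-2X/6-31G(d)//B3LYP-D3(BJ)/def2-SVP raises the barrier, counted from the reactant at its lowest located minimum, by 3.6 kcal/mol, both in electronic energy in the gas phase.

The next single point yields a barrier of 17.9 kcal/mol in electronic energy above the reactant at its lowest located minimum at M06-2X/def2-TZVP//B3LYP-D3(BJ)/def2-SVP in the gas phase. The whole step comes with a reaction energy in electronic energy between the separate, relaxed molecules of the two sides at M06-2X/def2-TZVP//B3LYP-D3(BJ)/def2-SVP in the gas phase that comes to 0.8 kcal/mol. Set against B3LYP-D3(BJ)/def2-SVP, M06-2X/def2-TZVP//B3LYP-D3(BJ)/def2-SVP raises the barrier, counted from the reactant at its lowest located minimum, by 4.6 kcal/mol, both in electronic energy in the gas phase.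

In the last single point the step has a barrier of 16.7 kcal/mol in electronic energy above the reactant at its lowest located minimum at ωB97X-D/def2-TZVP//B3LYP-D3(BJ)/def2-SVP in the gas phase. Between the two sides stands a reaction energy in electronic energy between the separate, relaxed molecules of the two sides at ωB97X-D/def2-TZVP//B3LYP-D3(BJ)/def2-SVP in the gas phase that comes to -2.0 kcal/mol. Set against B3LYP-D3(BJ)/def2-SVP, ωB97X-D/def2-TZVP//B3LYP-D3(BJ)/def2-SVP raises the barrier, counted from the reactant at its lowest located minimum, by 3.4 kcal/mol, both in electronic energy in the gas phase.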